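Look at what sits around the reacting atoms in `COC(=O)Cc1ccc[n:9]c1.C[C:8](=[O:6])[O:5][OH:3]>>COC(=O)Cc1ccc[n+:9]([O-:3])c1.C[C:8]([OH:6])=[O:5]`. N9 is the nitrogen of a six-membered ring, and both of its neighbours are ring carbons that bear hydrogen. One of these neighbours is joined to the ring carbon that carries a methylene group, and that methylene carbon bears the ester group. In the other molecule, O3 carries H3 and is joined to O5. O5 is joined to C8, and C8 bears a methyl group and the doubly bonded O6. Reading across the arrow, N9-O3 forms and H3-O6 forms, while O3-H3 breaks and O3-O5 breaks. O5-C8 rises to a double bond and C8-O6 drops to a single bond. The step drawn here, read from left to right, is an oxidation of a pyridine at nitrogen to its N-oxide by a peracid.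

What has to be known next? How high is the barrier to this exchange of bonds, what is the reaction energy, and how far do these numbers differ from level to level? A sceptic asks at once where the structures come from. The saddle point and the minima on both sides were optimised at B3LYP-D3(BJ)/def2-SVP in gas phase, and each other level here is a single point on those geometries. One convention covers the energies that come now: unless the sentence names something else, read every energy as electronic energy at B3LYP-D3(BJ)/def2-SVP in the gas phase and every barrier as measured from the separated molecules.

The calculation gives a barrier of 10.7 kcal/mol in electronic energy above the separated molecules at B3LYP-D3(BJ)/def2-SVP in the gas phase. For the two sides of the arrow, it has a -25.5 kcal/mol reaction energy in electronic energy between the separate, relaxed molecules of the two sides at B3LYP-D3(BJ)/def2-SVP in the gas phase.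

Is one level enough to trust such a number? Each of the others has to be asked in turn for three things: its barrier, its reaction energy, and its shift.

What does B3LYP/6-31G(d) give? On those geometries the answer is a barrier of 15.7 kcal/mol in electronic energy above the separated molecules at B3LYP/6-31G(d)//B3LYP-D3(BJ)/def2-SVP in the gas phase. Next comes a -22.0 kcal/mol reaction energy in electronic energy between the separate, relaxed molecules of the two sides at B3LYP/6-31G(d)//B3LYP-D3(BJ)/def2-SVP in the gas phase. Now the shift. In electronic energy in the gas phase, the change from B3LYP-D3(BJ)/def2-SVP to B3LYP/6-31G(d)//B3LYP-D3(BJ)/def2-SVP raises the barrier, counted from the separated molecules, by 5.0 kcal/mol.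

The next level keeps the same basis set under another functional: what does ωB97X-D/def2-SVP give? On the same geometries there comes a barrier of 20.1 kcal/mol in electronic energy above the separated molecules at ωB97X-D/def2-SVP//B3LYP-D3(BJ)/def2-SVP in the gas phase. Beside it stands a -25.7 kcal/mol reaction energy in electronic energy between the separate, relaxed molecules of the two sides at ωB97X-D/def2-SVP//B3LYP-D3(BJ)/def2-SVP in the gas phase. And the shift? In electronic energy in the gas phase, the change from B3LYP-D3(BJ)/def2-SVP to ωB97X-D/def2-SVP//B3LYP-D3(BJ)/def2-SVP raises the barrier, counted from the separated molecules, by 9.4 kcal/mol.

PBE0-D3(BJ)/def2-TZVP brings another functional and another basis set at once, and the same three questions go to it. On those geometries it has a barrier of 18.2 kcal/mol in electronic energy above the separated molecules at PBE0-D3(BJ)/def2-TZVP//B3LYP-D3(BJ)/def2-SVP in the gas phase. For the two sides there is a -26.2 kcal/mol reaction energy in electronic energy between the separate, relaxed molecules of the two sides at PBE0-D3(BJ)/def2-TZVP//B3LYP-D3(BJ)/def2-SVP in the gas phase. What is the shift here? In electronic energy in the gas phase, the change from B3LYP-D3(BJ)/def2-SVP to PBE0-D3(BJ)/def2-TZVP//B3LYP-D3(BJ)/def2-SVP raises the barrier, counted from the separated molecules, by 7.5 kcal/mol.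

One name remains: what does M06-2X/6-311+G(d,p) give? The calculation there arrives at a barrier of 25.2 kcal/mol in electronic energy above the separated molecules at M06-2X/6-311+G(d,p)//B3LYP-D3(BJ)/def2-SVP in the gas phase. With it comes a -24.7 kcal/mol reaction energy in electronic energy between the separate, relaxed molecules of the two sides at M06-2X/6-311+G(d,p)//B3LYP-D3(BJ)/def2-SVP in the gas phase. The last thing to ask for is the shift. In electronic energy in the gas phase, the change from B3LYP-D3(BJ)/def2-SVP to M06-2X/6-311+G(d,p)//B3LYP-D3(BJ)/def2-SVP raises the barrier, counted from the separated molecules, by 14.5 kcal/mol.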